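Which bonds change in the step below, what barrier does it have in two kinds of calculation, where does it stand among the steps of its class, and what is to be allowed for on a next step of that class?

In `c1ccc([C:6]([CH:1]=[C:9]=[O:10])=[O:2])cc1` the carbonyl carbon C6 bears a phenyl group and O2 and is bonded to C1, which carries one hydrogen and is joined to the ketene carbon C9; C9 in turn bears O10. In `FC(F)(F)[C:3]#[CH:8]` the triple bond C8-C3 has the trifluoromethyl group on C3 and one hydrogen on C8. The product as drawn is `FC(F)(F)[c:3]1[c:9](=[O:10])[cH:1][c:6](-c2ccccc2)[o:2][cH:8]1`. The step drawn here, read from left to right, is a [4+2] cycloaddition of an alpha-oxoketene with an alkyne to a 4H-pyran-4-one.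

The alpha-oxoketene offers a chain of four atoms, O2, C6, C1 and C9, with O2 and C9 as its two ends. The alkyne offers two atoms, C8 and C3. Two bonds form. O2-C8 forms between the carbonyl oxygen and the alkyne carbon that bears hydrogen. C9-C3 forms between the ketene carbon and the alkyne carbon that bears the trifluoromethyl group. No bond breaks as drawn. Within the alpha-oxoketene, O2-C6 drops to a single bond, C1-C9 drops to a single bond, and C6-C1 rises to a double bond. Within the alkyne, C8-C3 drops to a double bond. The new ring has six atoms, one of them the ring oxygen O2. In it C9 bears O10 as a carbonyl oxygen outside the ring, C6 bears the phenyl group, C3 bears the trifluoromethyl group, and C1 and C8 bear one hydrogen each.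

Gas phase, electronic energies, barriers from the separated molecules; the geometries come from B3LYP-D3(BJ)/def2-SVP. The barrier of this step: 20.2 kcal/mol at B3LYP/def2-SVP; 14.0 kcal/mol at B3LYP-D3(BJ)/def2-SVP; the move, -6.2 kcal/mol. Among the 47 steps of its class computed alike the median move is -5.9 kcal/mol; between -7.9 kcal/mol and -5.5 kcal/mol lie eight of ten: this step lies inside that span. The barrier at B3LYP/def2-SVP with the class's median added came within 2.0 kcal/mol of the barrier at B3LYP-D3(BJ)/def2-SVP in eight of ten or more of these steps: allow for as much on a next step of the class. This step's own sum, 14.3 kcal/mol, misses its barrier at B3LYP-D3(BJ)/def2-SVP by 0.3 kcal/mol: within the allowance. On the same geometries the more reliable ωB97M-V/def2-TZVP gives this step a barrier of 21.7 kcal/mol.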